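`N[C:9](=O)[N:8](O)[C:5](O)=[O:4]`

Bonds to make and break, that is where I start. C9-O4 forms. N8-C9 breaks. Two more bonds adjust around them: N8-C5 rises to a double bond, and C5-O4 drops to a single bond. I write the whole change down as `N[C:9](=O)[N:8](O)[C:5](O)=[O:4]>>N[C:9](=O)[O:4]/[C:5](O)=[N:8]/O`.

Now I read the reactant, `N[C:9](=O)[N:8](O)[C:5](O)=[O:4]`. N8 carries three things: a hydroxyl group, the carbamoyl carbon C9 and the carboxyl carbon C5. O4 is the doubly bonded oxygen on C5. So the carbamoyl group leaves N8 and lands on O4, two atoms along. In the product, `N[C:9](=O)[O:4]/[C:5](O)=[N:8]/O`, O4 links C9 and C5, and N8 keeps its hydroxyl group while it is doubly bonded to C5.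

Which atoms take part at the saddle point? C9, N8, C5 and O4. At the saddle point these reacting atoms form a ring of four atoms. I commit to that and move on.

The saddle point and the minima on both sides were optimised at B3LYP-D3(BJ)/def2-SVP in the gas phase. The other levels are single points on those same structures. Now my questions. How high is the barrier? How much does the number move when the level changes and the structures stay as they are?

I need a convention for that, and I fix it now: energies are given in electronic energy at B3LYP-D3(BJ)/def2-SVP in the gas phase, unless something else is named, and a barrier is counted from the minimum at the reactant end of the path.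

Shifts come ahead of absolute values. I take the level with the same basis set as my starting comparison. The calculation gives one such shift: going from B3LYP-D3(BJ)/def2-SVP to B3LYP/def2-SVP//B3LYP-D3(BJ)/def2-SVP, in electronic energy in the gas phase, moves the barrier, counted from the minimum at the reactant end of the path, by 0.3 kcal/mol, which counts as about the same.

Then the barriers themselves, level by level, the geometry's own level leading. The calculation finds that, keeping the structures of the saddle point and of the minima on both sides as B3LYP-D3(BJ)/def2-SVP gave them, the barrier in electronic energy above the minimum at the reactant end of the path in the gas phase is 56.8 kcal/mol at B3LYP-D3(BJ)/def2-SVP, 56.5 kcal/mol at B3LYP/def2-SVP and 57.8 kcal/mol at M06-2X/def2-TZVP.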